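`CO[C:2](=[S:4])[O:1][c:3]1ccc(Br)cc1`

C3-S4 has to be made and C3-O1 has to be broken in `CO[C:2](=[S:4])[O:1][c:3]1ccc(Br)cc1>>CO[C:2]([S:4][c:3]1ccc(Br)cc1)=[O:1]`. The step drawn here, read from left to right, is a 1,3 shift of an aryl group from oxygen to sulfur in O-aryl thiono compounds.

What does the reactant hold around these bonds? It is a thiocarbonyl compound. C2 carries three neighbours: S4 by a double bond, O1 by a single bond, and the oxygen of a methoxy group. O1 joins C2 to C3, and C3 is a carbon of a benzene ring. That ring bears a bromine atom on the carbon para to C3.

How do the bonds at C2 change? O1-C2 rises to a double bond, and C2-S4 drops to a single bond.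

What is new in the product? It is a carbonyl compound. O1 is now a carbonyl oxygen, bonded to C2 alone. S4 now bears two single bonds, one to C2 and the new one to C3 of the bromine-carrying ring.

On geometries from B3LYP-D3(BJ)/def2-SVP throughout: electronic energies in the gas phase, with barriers from the reactant at its lowest located minimum. +1.5 kcal/mol: by so much this step's barrier moves from B3LYP-D3(BJ)/def2-SVP, 43.8 kcal/mol, to ωB97M-V/def2-TZVP, 45.3 kcal/mol. The median move among 253 steps of its class computed alike is +1.6 kcal/mol; eight of ten moves range from +1.0 kcal/mol to +2.2 kcal/mol: this step lies inside that span. The ωB97M-V/def2-TZVP barrier of a next step computed alike is estimated from its B3LYP-D3(BJ)/def2-SVP barrier by adding the class's median, and 0.6 kcal/mol is the allowance: no fewer than eight of ten counted steps lay within the allowance. By themselves this step's two barriers differ by 1.5 kcal/mol; the sum with the median, 45.4 kcal/mol, is 0.1 kcal/mol off, within the allowance. None of the 253 steps counted is this step.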